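What can be read off the drawing before any number is asked for? The reactant is `CN(N)[C:2](=[O:3])[O:8][CH:7](C)[CH3:4]`. C7 carries two methyl groups, one of which is C4 with its hydrogen H4, and it is bonded to the ester oxygen O8. O8 is bonded to the carbonyl carbon C2, which bears the doubly bonded oxygen O3 and a nitrogen. That nitrogen carries a methyl group and an amino group. The products are propene, `C=CC`, and the acid `CN(N)C(=O)O`.

Which bonds have to change? O3-H4 forms. C4-H4 breaks, and C7-O8 breaks. C7-C4 rises to a double bond, C2-O8 rises to a double bond, and C2-O3 drops to a single bond. The six reacting atoms H4, C4, C7, O8, C2 and O3 make up the ring of the transition state.

What would somebody say who had only these structures? The forecaster pictured a cyclic elimination through one saddle point, and it expected no intermediate on the way. The forecaster reasoned that the two methyl groups on C7 should steady positive character growing there as the bond to O8 stretches, so that the carbon-oxygen cleavage would run ahead of the hydrogen transfer. The forecaster thought that the nitrogen would push electron density into the carbonyl group, and that O3 should therefore take up H4 readily. With the heavy-atom cleavage advanced and the hydrogen transfer only partial, the saddle point was expected near the middle of the path. The barrier was expected to be one that a secondary alkyl group and a carbamate group would both bring down.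

Before any of this can be tested, two conventions have to be fixed. On energies: what follows is electronic energy at B3LYP-D3(BJ)/def2-SVP in the gas phase wherever nothing else is named, with each barrier counted from the minimum at the reactant end of the path. On the bonds: by bond order is meant the Wiberg bond order in the IAO basis, by charge the IAO charge.

Now the path itself, from the reactant end. Where do H4 and the oxygen O8 stand at a point on the way up? In the calculation, 26% into the stretch of the path in which the bonds change, the electronic energy at B3LYP-D3(BJ)/def2-SVP in the gas phase stands at 28.2 kcal/mol above the minimum at the reactant end of the path; O3-H4 is 1.71 Å long (bond order 0.08), C4-H4 is 1.10 Å long (0.84), C7-O8 is 1.80 Å long (0.70).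

The next thing to look at is the hydrogen between its two partners, and the distance from C7 to O8, at the top of the profile. There, 58% into that stretch the energy stands at 41.5 kcal/mol; O3-H4 is 1.31 Å long (bond order 0.36), C4-H4 is 1.31 Å long (0.48), C7-O8 is 2.05 Å long (0.31).

Is there anything besides this one summit? The blind forecast that the path would run in one stage holds: the path has a single stage.

Where on the path does the summit lie? On its position, the forecast that the transition state would be central holds: judged by how far the bond changes have come, the transition state is central.

A sceptic then asks about the sequence of the two cleavages. The forecast that C7-O8 would change before C4-H4 along the path has the numbers leaning for it: they put C7-O8 ahead, though not by enough on every measure for a firm call.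

How high is the climb? The path's own profile yields a barrier of 41.5 kcal/mol in electronic energy above the minimum at the reactant end of the path at B3LYP-D3(BJ)/def2-SVP in the gas phase. A single-point energy on the same geometries gives a barrier of 45.1 kcal/mol in electronic energy above the minimum at the reactant end of the path at ωB97M-V/def2-TZVP//B3LYP-D3(BJ)/def2-SVP in the gas phase. As to the height, the blind forecast of 42.0 kcal/mol for the barrier in electronic energy above the minimum at the reactant end of the path at B3LYP-D3(BJ)/def2-SVP in the gas phase came out 0.5 kcal/mol too high, which counts as a hit.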